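Notes on one step, for later: `CC[C:7]#[C:2][CH2:8][O:5][S:3]Cc1ccccc1>>CC[C:7](=[C:2]=[CH2:8])[S@:3](Cc1ccccc1)=[O:5]`.

On seeing these structures the forecaster thought of one cyclic shift with no intermediate. It reasoned that the electrons would flow round a closed cycle of atoms.

The drawing gives the frame for that idea. The chain runs from C7 through C2 and C8 to O5 and S3, with the ethyl group on C7 and the benzyl group on S3. No formal charge is drawn on either side. C7-S3 forms and C8-O5 breaks. C7 and C2 share a triple bond on the left, while C7, C2 and C8 make up the allene on the right. C2-C8 rises to a double bond, and C8 ends up as the methylene end of the allene. O5-S3 is single on the left and double on the right. S3 has two neighbours on the left, O5 and the benzyl carbon, and three on the right. The ethyl group and the benzyl group carry no bond that changes. The atoms to watch are C7, C2, C8, O5 and S3, and they form a ring of five atoms at the transition state.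

The forecaster judged the sulfur-oxygen single bond and the carbon-oxygen bond to be weak. It judged the new sulfur-oxygen double bond and the carbon-sulfur bond to be strong. It concluded that the step should be strongly exothermic. From that it reasoned that the transition state should be early. The carbon-oxygen bond should be only moderately stretched at that point, and the forming carbon-sulfur bond should still be long. Sulfur should stand beyond the reach of a normal single bond to C7. The forecaster inferred the height of the barrier from how readily sulfenates of this type were thought to collapse to the sulfoxide.

Now the computed path, one item at a time.

The step drawn here, read from left to right, is a [2,3]-sigmatropic rearrangement of a propargylic sulfenate to an allenyl sulfoxide.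

Along the path the bonds change in one stage.

The question for the geometry is how long the two changing bonds are at the saddle point. Take the breaking bond. The optimised structures have C8-O5 at 1.43 Å at the reactant end of the path and C8-O5 at 1.94 Å at the transition state. The forecast of 1.95 Å for C8-O5 was 0.01 Å too long, which counts as a hit.

Over to the new bond, where the computed path has C7-S3 at 1.84 Å at the product end of the path and C7-S3 at 2.36 Å at the transition state. On that distance, the forecast of 2.45 Å for C7-S3 was 0.09 Å too long, which counts as a hit.

How far have the bonds come at the saddle point? A note on conventions before going on: the charges are IAO charges and the bond orders are of Wiberg's kind, in the IAO basis, at B3LYP-D3(BJ)/def2-SVP. The saddle-point structure has a bond order of 0.36 for C7-S3 at the transition state and a bond order of 0.44 for C8-O5. Along the frame there are also a bond order of 1.44 for C2-C8, a bond order of 1.15 for O5-S3 and a bond order of 2.31 for C7-C2. Scaled against the two ends of the path, C7-S3 stands at 44% of its change in bond order, and C8-O5 stands at 54% of its change in bond order. The two forming and breaking bonds have made 49% of their change in bond order on average. For the look of the saddle point, the blind forecast that the transition state would be early does not hold: this is a central transition state.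

The charges are worth reading pair by pair. The path has O5 with a charge of -0.50 e at the reactant end of the path and then O5 with a charge of -0.66 e at the transition state. Next comes S3 with a charge of 0.32 e at the reactant end of the path, then S3 with a charge of 0.64 e at the transition state. Beside these stand C8 with a charge of -0.04 e at the reactant end of the path and C8 with a charge of -0.14 e at the transition state. The remaining pair is C7 with a charge of -0.04 e at the reactant end of the path and C7 with a charge of -0.06 e at the transition state.

How high is the climb? One convention to fix here: barriers are counted from the reactant at its lowest located minimum; unless something else is named they are given in electronic energy, in the gas phase, at PBE0-D3(BJ)/def2-SVP//B3LYP-D3(BJ)/def2-SVP. For the overall step the calculation has a 2.6 kcal/mol reaction energy in electronic energy between the separate, relaxed molecules of the two sides at PBE0-D3(BJ)/def2-SVP//B3LYP-D3(BJ)/def2-SVP in the gas phase.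

Two continuum checks belong in these notes. Going from the gas phase to the SMD (solvation model based on density) continuum model of acetonitrile at B3LYP-D3(BJ)/def2-SVP, in electronic energy, moves the barrier, counted from the reactant at its lowest located minimum, by 0.6 kcal/mol, which counts as about the same. Going from the gas phase to the SMD (solvation model based on density) continuum model of toluene at B3LYP-D3(BJ)/def2-SVP, in electronic energy, moves the barrier, counted from the reactant at its lowest located minimum, by 0.8 kcal/mol, which counts as about the same.

Now the barrier across the levels. The barrier in electronic energy above the reactant at its lowest located minimum in the gas phase, always with the saddle point and the minima on both sides as optimised at B3LYP-D3(BJ)/def2-SVP, comes to 21.1 kcal/mol at B3LYP-D3(BJ)/def2-SVP, 24.8 kcal/mol at B3LYP/6-31G(d), 16.3 kcal/mol at B3LYP-D3(BJ)/def2-TZVP, 27.5 kcal/mol at M06-2X/6-311+G(d,p) and 22.6 kcal/mol at PBE0-D3(BJ)/def2-SVP. The blind forecast of 16.0 kcal/mol for the barrier in electronic energy above the reactant at its lowest located minimum at PBE0-D3(BJ)/def2-SVP//B3LYP-D3(BJ)/def2-SVP in the gas phase was 6.6 kcal/mol too low. A basis as small as def2-SVP describes oxidised sulfur poorly. With the geometries unchanged, a better level, ωB97M-V/def2-TZVP, gives this step a barrier of 23.5 kcal/mol and a reaction energy of -3.6 kcal/mol. In electronic energy the step is therefore downhill, not uphill.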